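The bonds to be made and broken can be read off the labels of `CC(=O)[CH:6]=[N+:9]=[N-:8].C[C:4](C1CC1)=[S:5]>>CC(=O)[C@H:6]1[N:9]=[N:8][C@:4](C)(C2CC2)[S:5]1`. As drawn, from left to right, this step is a 1,3-dipolar cycloaddition of a diazo compound to a thiocarbonyl group.

Two bonds form: C6-S5 and N8-C4. No bond breaks outright and no atom is lost, so every atom of both molecules ends up in the product. C6-N9 drops to a single bond, and S5-C4 drops to a single bond. N9-N8 is drawn as a double bond on both sides of the arrow.

The diazo compound `CC(=O)[CH:6]=[N+:9]=[N-:8]` is an open chain. Its C6 carries one hydrogen and an acetyl group and is double-bonded to N9. N9 stands in the middle of the diazo unit with a formal plus charge, and N8 stands at its end with a formal minus charge. The thioketone `C[C:4](C1CC1)=[S:5]` has C4 double-bonded to S5, and C4 also carries a methyl group and a cyclopropyl group, a ring of three carbons. The new bonds tie the two ends of the diazo unit to the two ends of the thiocarbonyl group: C6 is joined to the sulfur S5, and N8 is joined to the carbon C4.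

The product `CC(=O)[C@H:6]1[N:9]=[N:8][C@:4](C)(C2CC2)[S:5]1` is a neutral five-membered ring of C6, N9, N8, C4 and S5, and the formal charges are gone. C6 now bears its hydrogen, the acetyl group, N9 and S5. C4 now bears the methyl group, the cyclopropyl group, N8 and S5. Both carbons are drawn as stereocentres.

The geometries come from B3LYP-D3(BJ)/def2-SVP; the barriers, electronic energies in the gas phase, count from the separated molecules. The barrier of this step: 16.8 kcal/mol at B3LYP/def2-SVP; 8.0 kcal/mol at B3LYP-D3(BJ)/def2-SVP; the move, -8.8 kcal/mol. Over 34 steps of the class, computed alike, that change has a median of -8.3 kcal/mol; its middle eight tenths run from -9.2 kcal/mol to -6.5 kcal/mol: this step lies inside that span. The barrier at B3LYP/def2-SVP with the class's median added came within 1.8 kcal/mol of the barrier at B3LYP-D3(BJ)/def2-SVP in eight of ten or more of these steps: allow for as much on a next step of the class. For this step too the sum came within the allowance: 8.5 kcal/mol, 0.5 kcal/mol from its barrier at B3LYP-D3(BJ)/def2-SVP; without the median added the miss is 8.8 kcal/mol; this step is one of the 34 steps counted.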